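`CC[C:3]#[CH:1].Cl[B:8](Cl)[Cl:5]`

The terminal carbon C1 carries one hydrogen and no other group, and its neighbour C3 carries an ethyl group. The boron atom B8 carries three chlorines, and Cl5 is one of them. The reaction as drawn is `CC[C:3]#[CH:1].Cl[B:8](Cl)[Cl:5]>>CC/[C:3](=[CH:1]/[Cl:5])[B:8](Cl)Cl`. On the right, boron stands on C3 and Cl5 on C1, two chlorines remain on B8, and the hydrogen remains on C1. C3-B8 forms, C1-Cl5 forms and B8-Cl5 breaks in the same step.

The step drawn here, read from left to right, is a haloboration of an alkyne, boron and the halogen adding to one side over four centres.

From the structures one would expect boron to settle onto C3 through its empty orbital. The forecaster reasoned that positive character would build on C1 as the C3-B8 bond formed. It judged that this poorly stabilised charge should make the barrier demanding. The forecaster reasoned that four-coordinate boron would loosen its bonds to chlorine. It reasoned that Cl5 would leave boron before engaging C1, and that B8-Cl5 would therefore change before C1-Cl5. The motion should divide into a phase of carbon-boron bond formation and a phase of chloride transfer, so the path should run in two stages through one saddle point. The transition state should be central.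

Throughout, the level is B3LYP-D3(BJ)/def2-SVP in the gas phase and the energies are given in electronic energy, unless something else is named; a barrier is counted from the complex of the two partners. The charges are IAO charges and the bond orders are of Wiberg's kind, in the IAO basis. The distances to read at the opening of the stretch are those among C3, B8, C1 and Cl5. 2% into the stretch of the path in which the bonds change, the electronic energy at B3LYP-D3(BJ)/def2-SVP in the gas phase stands at 7.4 kcal/mol above the complex of the two partners; C3-B8 is 2.48 Å long (bond order 0.11), C1-Cl5 is 2.89 Å long (0.00), B8-Cl5 is 1.78 Å long (1.12).

Where does the transition state lie? The transition state lies at 41% of the stretch of the path in which the bonds change. On its position, the blind forecast that the transition state would be central holds: the three forming and breaking bonds have made 43% of their change in bond order at the transition state, on average: by that measure (under 40% early, over 60% late) it is central; where it lies on the way, in per cent of the stretch, is another measure.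

The climb to that saddle point comes out with a 21.4 kcal/mol barrier in electronic energy above the complex of the two partners at ωB97M-V/def2-TZVP//B3LYP-D3(BJ)/def2-SVP in the gas phase. The path's own profile carries a 19.5 kcal/mol barrier in electronic energy above the complex of the two partners at B3LYP-D3(BJ)/def2-SVP in the gas phase. The blind forecast of 18.0 kcal/mol for the barrier in electronic energy above the complex of the two partners at B3LYP-D3(BJ)/def2-SVP in the gas phase came out 1.5 kcal/mol too low, which counts as a hit.

Do the bonds change together or one after the other? Along the path C1-Cl5 lags behind C3-B8, and along the path B8-Cl5 lags behind C3-B8. For the two bonds at Cl5, the blind forecast that B8-Cl5 would change before C1-Cl5 along the path does not hold: along the path C1-Cl5 and B8-Cl5 change together. The forecast that the path would run in two stages does not hold: the path runs in one stage.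

Near the close of the stretch, the atoms to read are again C3, B8, C1 and Cl5. 99% into the stretch of the path in which the bonds change, the electronic energy at B3LYP-D3(BJ)/def2-SVP in the gas phase stands at 6.9 kcal/mol below the complex of the two partners; C3-B8 is 1.56 Å long (bond order 0.94), C1-Cl5 is 1.78 Å long (0.99), B8-Cl5 is 2.69 Å long (0.11). The point at 99% of that stretch is not the path's end: its energy stands 4.9 kcal/mol above the minimum at the product end of the path. The step has a reaction energy in electronic energy between the minima at the two ends of the path at B3LYP-D3(BJ)/def2-SVP in the gas phase that comes to -11.8 kcal/mol.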